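In `C/[N:6]=[N+:1](\C)[N-:7]C(=O)C(F)F` a methyl group sits on N6 and another on the central N1, which carries the formal positive charge, while N7, the end with the formal negative charge, bears the difluoroacetyl group. The alkyne `Br[C:9]#[CH:3]` has bromine on C9 and hydrogen on C3. The two ends of the nitrogen chain, N6 and N7, can each bond to either alkyne carbon, and the drawn structures allow two outcomes. On path 1, `C/[N:6]=[N+:1](\C)[N-:7]C(=O)C(F)F.Br[C:9]#[CH:3]>>C[N:6]1[N:1](C)[N:7](C(=O)C(F)F)[C:9](Br)=[CH:3]1`, N6-C3 and N7-C9 form, and the bromine-bearing carbon ends up bonded to the acylated nitrogen. On path 2, `C/[N:6]=[N+:1](\C)[N-:7]C(=O)C(F)F.Br[C:9]#[CH:3]>>C[N:6]1[N:1](C)[N:7](C(=O)C(F)F)[CH:3]=[C:9]1Br`, N6-C9 and N7-C3 form, and the bromine-bearing carbon ends up bonded to the methylated N6. Either way two bonds form and a five-membered ring closes, with N1 between N6 and N7. The two products differ in where the bromine stands: beside N7 on path 1, beside N6 on path 2.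

From the structures one would expect N7 to lead as the nucleophilic end, since it carries the formal negative charge despite the difluoroacetyl group. N6 should then act as the electrophilic end. The forecaster reasoned that the bromine would polarize the triple bond. It thought that C9 would be the better acceptor for an incoming nucleophile. Matching N7 with C9 and N6 with C3 would give path 1. Path 2 would pair the ends against that polarization, and that mismatch should carry a penalty at the transition state. The forecaster expected that path 1 would lie below path 2 by a definite gap.

The level is ωB97M-V/def2-TZVP//B3LYP-D3(BJ)/def2-SVP in the gas phase and the energies are given in electronic energy, unless something else is named; a barrier is counted from the separated molecules. Now the two barriers. The blind forecast that path 1 would have the lower barrier does not hold: the barrier in electronic energy above the separated molecules at ωB97M-V/def2-TZVP//B3LYP-D3(BJ)/def2-SVP in the gas phase on path 1, 13.2 kcal/mol, is higher than that on path 2, 11.5 kcal/mol. The blind forecast of 1.5 kcal/mol for the gap by which path 1 would lie below the other, both barriers taken in electronic energy above the separated molecules at ωB97M-V/def2-TZVP//B3LYP-D3(BJ)/def2-SVP in the gas phase, came out 3.2 kcal/mol too large. Set side by side, the barrier in electronic energy above the separated molecules at ωB97M-V/def2-TZVP//B3LYP-D3(BJ)/def2-SVP in the gas phase of path 1 lies 1.7 kcal/mol above that of path 2; path 2 is favoured over path 1, of the paths computed.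

The same five atoms react on each path: N6, N1, N7, C3 and C9 form a ring of five atoms at the transition state. The bond orders are of Wiberg's kind, in the IAO basis and the charges are IAO charges, at B3LYP-D3(BJ)/def2-SVP. Turning to the two new bonds on path 1, N6-C3 at the transition state of path 1, 2.10 Å, is shorter than N7-C9, 2.27 Å. On path 2, N6-C9 at the transition state of path 2, 2.19 Å, and N7-C3, 2.17 Å, are about the same, and at the transition state of path 2, N6-C9 and N7-C3 are about equally far along. As for position along the reaction, the transition state is early in both paths.

At the nitrogen ends, the two paths are about the same in the charge on N6 and the charge on N7, all at the transition state. The carbon ends of path 1 carry a charge of -0.21 e on C3 at the transition state of path 1 and a charge of -0.16 e on C9. Those of path 2 carry a charge of -0.19 e on C9 at the transition state of path 2 and a charge of -0.18 e on C3.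

The two ring products can be compared as well, and the reaction energy in electronic energy between the separate, relaxed molecules of the two sides at ωB97M-V/def2-TZVP//B3LYP-D3(BJ)/def2-SVP in the gas phase on path 2, -67.0 kcal/mol, is lower than that on path 1, -63.5 kcal/mol. A final comparison of barriers stands beside these, in which the barrier in electronic energy above the separated molecules at B3LYP-D3(BJ)/def2-SVP in the gas phase on path 2, 5.2 kcal/mol, is lower than that on path 1, 7.1 kcal/mol.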